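In `[CH:4]#[N+:6][S-:1].C1CC[C:2](=[O:7])C1>>C1CC[C:2]2(C1)[CH:4]=[N:6][S:1][O:7]2`, C4 carries one hydrogen and a triple bond to N6, whose other neighbour is S1, while C2 is a ketone carbon flanked by two ring methylene groups. As drawn, from left to right, this step is a 1,3-dipolar cycloaddition of a nitrile sulfide to a carbonyl group. This way round is one of two ways in which these two partners could add; calculation alone does not settle which way such partners take in an experiment. The left-hand molecule, `[CH:4]#[N+:6][S-:1]`, is a chain of three heavy atoms with a positive formal charge on N6 and a negative one on S1. Its partner, `[O:7]=[C:2]1CCCC1`, is cyclopentanone, a ring of five carbons with a ketone group. The product, `[CH:4]1=[N:6][S:1][O:7][C:2]12CCCC2`, has no formal charges and contains a new ring of five atoms: C2, C4, N6, S1 and O7. Two bonds form: C4-C2 joins the nitrile carbon to the ketone carbon, and S1-O7 joins sulfur to the ketone oxygen. C2-O7 drops to a single bond, and C4-N6 is drawn as a double bond in the product. C2 carries O7, C4 and two ring carbons, and it is the spiro centre shared by both rings. Both levels are run on one set of geometries, from B3LYP-D3(BJ)/def2-SVP; each reaction energy is taken between the separate, relaxed molecules of the two sides; electronic energies in the gas phase are used throughout. The reaction energy of this step is -7.5 kcal/mol at B3LYP/def2-SVP, -13.8 kcal/mol at B3LYP-D3(BJ)/def2-SVP; the shift is -6.3 kcal/mol. Within the class, over 63 counted steps, the shift has a median of -7.3 kcal/mol, eight of ten from -9.4 kcal/mol to -5.6 kcal/mol; not among those counted, this step lies inside that span. Given a further step of the class, take 7.3 kcal/mol off the value at B3LYP/def2-SVP, and the result estimates its reaction energy at B3LYP-D3(BJ)/def2-SVP; the margin is 2.1 kcal/mol, as far as that span reaches from the median; such a margin covers the move from one level to the other and says nothing of the error left at the second. Applied to this step, the rule turns -7.5 kcal/mol into -14.8 kcal/mol (less 7.3 kcal/mol), against -13.8 kcal/mol at B3LYP-D3(BJ)/def2-SVP, a gap of 1.0 kcal/mol, inside the margin. For steps of this kind the more reliable ωB97M-V/def2-TZVP puts the reaction energy about 10 kcal/mol lower than B3LYP-D3(BJ)/def2-SVP does, which would make it about -24 kcal/mol for this step.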